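Question: for the addition of `Br[C:8]#[N+:4][O-:2]` to `O=C/[CH:5]=[CH:9]/c1ccco1`, giving `O=C[C@@H:5]1[C:8](Br)=[N:4][O:2][C@H:9]1c1ccco1`, describe how the bonds change along the reaction path and state the height of the barrier.

Two bonds have to be made. C8-C5 forms between the carbon that bears the bromine and the alkene carbon next to the aldehyde group. O2-C9 forms between the oxide oxygen and the alkene carbon that bears the furyl ring. No bond between the reacting atoms is lost outright. C8-N4 drops to a double bond, and C5-C9 drops to a single bond. The atoms C8, N4 and O2 of one partner and C5 and C9 of the other make up the new ring of the product, a ring of five atoms, so the three-atom chain of one partner is joined at each of its ends to one end of the alkene. The bromine stays on C8, the aldehyde group stays on C5, and the furyl ring stays on C9.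

The drawn structures leave several things open. Do the two new bonds change at one time or one after the other? Where on the path does the transition state lie? How high is the barrier, and where does the energy stand once the ring has closed?

Two conventions come before any number. For the bonding, charges are IAO charges and bond orders are Wiberg bond orders in the IAO basis. For the energies, what follows is electronic energy at B3LYP-D3(BJ)/def2-SVP in the gas phase wherever nothing else is named, with each barrier counted from the complex of the two partners.

The path is now followed from the reactant end. The thing to look at near the top of the climb is the pair of gaps, from C8 to C5 and from O2 to C9, each with its bond order. In the calculation, at 24% of the stretch of the path in which the bonds change the electronic energy at B3LYP-D3(BJ)/def2-SVP in the gas phase is 10.7 kcal/mol above the complex of the two partners, with C8-C5 at 2.25 Å (bond order 0.23), O2-C9 at 2.46 Å (0.15).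

The next matter is the place of the saddle point itself. By the computed path, the transition state comes at 28% of the stretch of the path in which the bonds change.

The top of the profile corresponds to a barrier in electronic energy above the complex of the two partners at B3LYP-D3(BJ)/def2-SVP in the gas phase that comes to 10.8 kcal/mol. A single-point energy on the same geometry yields a barrier in electronic energy above the complex of the two partners at ωB97M-V/def2-TZVP//B3LYP-D3(BJ)/def2-SVP in the gas phase that comes to 14.3 kcal/mol.

Beyond the saddle point the same two contacts are to be watched again, now at the product end, where the drawn product has both as single bonds of the ring. There, at 97% of the stretch of the path in which the bonds change the electronic energy at B3LYP-D3(BJ)/def2-SVP in the gas phase is 24.0 kcal/mol below the complex of the two partners, with C8-C5 at 1.54 Å (bond order 0.94), O2-C9 at 1.63 Å (0.79).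

What remains is the sequence of the two new bonds. As for that sequence, along the path C8-C5 changes before O2-C9.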